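Trace the path of the step `O=[c:3]1[o:7][c:2](-c2ccc(-c3cccc(F)c3)cc2)[n:1][s:8]1>>O=[C:3]=[O:7].Fc1cccc(-c2ccc([C:2]#[N+:1][S-:8])cc2)c1` from the reactant end to the product end.

The bonds to be broken are C2-O7 and S8-C3, and the drawing shows no bond forming between atoms that start apart. The step drawn here, read from left to right, is a loss of carbon dioxide from a 1,3,4-oxathiazol-2-one to a nitrile sulfide.

The reactant `O=[c:3]1[o:7][c:2](-c2ccc(-c3cccc(F)c3)cc2)[n:1][s:8]1` is a five-membered ring. Its ring atoms are C3, O7, C2, N1 and S8. C3 carries a carbonyl oxygen and is bonded to O7 and S8 inside the ring. C2 is bonded to O7 and N1, and it bears a phenyl ring whose para position holds a second phenyl ring with a fluorine in the meta position. This biaryl group carries no labels and stands unchanged on the right-hand side of the reaction.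

C2-O7 joins the carbon that bears the biaryl group to the ring oxygen, and S8-C3 joins the ring sulfur to the carbonyl carbon. Cutting both divides the ring into two fragments. C3 leaves with O7 and the carbonyl oxygen as `O=[C:3]=[O:7]`, and in that molecule C3-O7 rises to a double bond. C2, N1 and S8 stay joined as the chain of `Fc1cccc(-c2ccc([C:2]#[N+:1][S-:8])cc2)c1`, where C2-N1 is drawn as a triple bond, N1 carries a formal positive charge and S8 a formal negative charge. The drawing fixes what changes; it leaves open how high the path stands and in what order the two cuts come.

Bond orders are Wiberg bond orders in the IAO basis. The level is B3LYP-D3(BJ)/def2-SVP in the gas phase and the energies are given in electronic energy, unless something else is named; a barrier is counted from the minimum at the reactant end of the path.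

The lengths to watch are those of C2-O7 and S8-C3: 1% into the stretch of the path in which the bonds change, the electronic energy at B3LYP-D3(BJ)/def2-SVP in the gas phase stands at 6.1 kcal/mol above the minimum at the reactant end of the path; C2-O7 is 1.45 Å long (bond order 0.96), S8-C3 is 1.85 Å long (0.97).

Where does the transition state lie? The transition state lies at 48% of the stretch of the path in which the bonds change. Judged by how far the bond changes have come, the transition state is late.

How high is the barrier? The calculation gives a barrier in electronic energy above the minimum at the reactant end of the path at B3LYP-D3(BJ)/def2-SVP in the gas phase that comes to 33.8 kcal/mol, beside a barrier in electronic energy above the minimum at the reactant end of the path at ωB97M-V/def2-TZVP//B3LYP-D3(BJ)/def2-SVP in the gas phase that comes to 41.5 kcal/mol.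

The path has a single stage.

Do C2-O7 and S8-C3 change together or one after the other? Along the path S8-C3 lags behind C2-O7.

How far along the stretch does each of the two reach half of its change? C2-O7 reaches half of its change at 32% of the stretch of the path in which the bonds change, and S8-C3 reaches half of its change at 48% of that stretch.

Return to C2-O7 and S8-C3: 50% into the stretch of the path in which the bonds change, the electronic energy at B3LYP-D3(BJ)/def2-SVP in the gas phase stands at 33.8 kcal/mol above the minimum at the reactant end of the path; C2-O7 is 2.06 Å long (bond order 0.25), S8-C3 is 2.21 Å long (0.51).

At 50% of that stretch the path is not yet at its end: the energy there lies 25.3 kcal/mol above the minimum at the product end of the path. The step has an 8.5 kcal/mol reaction energy in electronic energy between the minima at the two ends of the path at B3LYP-D3(BJ)/def2-SVP in the gas phase. On the same geometries the more reliable ωB97M-V/def2-TZVP gives this step a reaction energy of +17.5 kcal/mol.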